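`O=S(=O)(c1ccccc1)[CH:7]=[N+:9]=[N-:5].CS[CH:8]=[CH2:4]`

We begin with the ring of five atoms in which the bonds change: C7, N9, N5, C8 and C4, taken in that order around the board. Here is the step as drawn: `O=S(=O)(c1ccccc1)[CH:7]=[N+:9]=[N-:5].CS[CH:8]=[CH2:4]>>CS[C@H:8]1[N:5]=[N:9][C@@H:7](S(=O)(=O)c2ccccc2)[CH2:4]1`. As drawn, from left to right, this step is a 1,3-dipolar cycloaddition of a diazo compound to an alkene.

Let us read the left side slowly. In the diazo compound `[N-:5]=[N+:9]=[CH:7]S(=O)(=O)c1ccccc1`, C7 carries one hydrogen and the sulfonyl group with its phenyl ring. C7 is joined by a double bond to N9, which bears the formal plus charge, and N9 is joined to the terminal N5, which bears the formal minus charge. The alkene `[CH2:4]=[CH:8]SC` offers two carbons: C8, which carries the methylthio group through its sulfur, and C4, the methylene end.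

Now the right side, `CS[C@@H:8]1[CH2:4][C@H:7](S(=O)(=O)c2ccccc2)[N:9]=[N:5]1`. Here C7 is bonded to C4 and N5 is bonded to C8, so the three atoms of the diazo unit and the two alkene carbons have closed into a ring. Two bonds form, then: C7-C4 and N5-C8. C7-N9 drops to a single bond, and C4-C8 drops to a single bond. The sulfonyl group stays on C7, the methylthio group stays on C8, and C4 stands between them as a ring methylene.

That is all the drawing can tell us, and we now want to walk the path itself. For the energies we agree on one convention. What follows is electronic energy at B3LYP-D3(BJ)/def2-SVP in the gas phase wherever nothing else is named, with each barrier counted from the complex of the two partners. For the bonds we need one definition as well: by bond order is meant the Wiberg bond order in the IAO basis.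

We put our fingers on C7-C4 and N5-C8, the two pairs of atoms that have to join. In the calculation, at 1% of the stretch of the path in which the bonds change the electronic energy at B3LYP-D3(BJ)/def2-SVP in the gas phase is 9.9 kcal/mol above the complex of the two partners, with C7-C4 at 2.62 Å (bond order 0.06), N5-C8 at 2.75 Å (0.05).

Where on the way does the transition state lie? The transition state lies at 36% of the stretch of the path in which the bonds change.

How far have the bond changes come at that saddle point? Judged by how far the bond changes have come at the transition state, 32% on average (under 40% early, over 60% late), the transition state is early; the per cent of the stretch says where it lies on the way, which is another measure.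

And how high does the saddle point stand? The calculation gives a barrier of 18.0 kcal/mol in electronic energy above the complex of the two partners at B3LYP-D3(BJ)/def2-SVP in the gas phase. Right beside it stands a barrier of 22.7 kcal/mol in electronic energy above the complex of the two partners at ωB97M-V/def2-TZVP//B3LYP-D3(BJ)/def2-SVP in the gas phase.

The path runs in one stage.

Past the saddle point we keep our eyes on C7-C4 and N5-C8, the two new bonds of the ring. On the computed path, at 96% of the stretch of the path in which the bonds change the electronic energy at B3LYP-D3(BJ)/def2-SVP in the gas phase is 20.4 kcal/mol below the complex of the two partners, with C7-C4 at 1.56 Å (bond order 0.97), N5-C8 at 1.68 Å (0.86).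

At 96% of that stretch the path is not yet at its end: the energy there lies 8.6 kcal/mol above the minimum at the product end of the path. The whole step comes with a reaction energy of -29.0 kcal/mol in electronic energy between the minima at the two ends of the path at B3LYP-D3(BJ)/def2-SVP in the gas phase.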